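Take the groups on the reacting atoms just as you find them in the drawing: `C[SiH:1](C)[CH2:4][C:7](c1cccc(C=O)c1)=[O:8]>>C[SiH:1](C)[O:8][C:7](c1cccc(C=O)c1)=[CH2:4]`. As drawn, from left to right, this step is a 1,3-shift of a silyl group from carbon to oxygen. What do you have on the left? A ketone: C7 carries the double bond to O8, and its two other neighbours are the methylene carbon C4 and a benzene ring. That ring bears a formyl group in the meta position, counted from the ring carbon attached to C7. What sits on C4? Two hydrogens and the silicon Si1, and Si1 itself carries two methyl groups and one hydrogen. The four reacting atoms form an open chain, running Si1, C4, C7, O8. And on the right? A silyl enol ether, with the chain now running Si1, O8, C7, C4. O8 bridges Si1 and C7, and C4 is a terminal methylene group with its two hydrogens. Which bonds are new, and which are gone? Si1-O8 forms and Si1-C4 breaks. Between the other atoms of the chain, C4-C7 rises to a double bond and C7-O8 drops to a single bond. The energies are electronic, in the gas phase; each reaction energy is taken between the reactant and the product, each at its lowest located minimum; the geometries come from B3LYP-D3(BJ)/def2-SVP and stay the same at both levels. The reaction energy of this step is -11.6 kcal/mol at M06-2X/def2-TZVP, -8.6 kcal/mol at ωB97M-V/def2-TZVP: the reaction energy shifts by +3.0 kcal/mol. Among the 203 steps counted for this class, the shift has a median of +2.9 kcal/mol, eight of ten from +2.5 kcal/mol to +3.4 kcal/mol; this step is among those counted and lies inside that span. For a further step in this class, the estimate of the reaction energy at ωB97M-V/def2-TZVP is the value at M06-2X/def2-TZVP plus 2.9 kcal/mol; 0.5 kcal/mol is the margin (how far that span reaches from its median); such a margin covers the move from one level to the other and says nothing of the error left at the second. Applied to this step, the rule turns -11.6 kcal/mol into -8.7 kcal/mol (plus 2.9 kcal/mol); the calculation at ωB97M-V/def2-TZVP has -8.6 kcal/mol, 0.1 kcal/mol away, inside the margin.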